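`C/[N:6]=[C:7](\c1ccc(C(=O)C(F)(F)F)cc1)[N:4]=[N+:8]=[N-:3]`

One bond has to be made, N6-N3, and none has to be broken, as you can read from the drawing: `C/[N:6]=[C:7](\c1ccc(C(=O)C(F)(F)F)cc1)[N:4]=[N+:8]=[N-:3]>>C[n:6]1[c:7](-c2ccc(C(=O)C(F)(F)F)cc2)[n:4][n:8][n:3]1`. The step drawn here, read from left to right, is an azide-tetrazole ring closure.

Take the left side atom by atom. N6 carries the methyl group and a double bond to C7. C7 carries two further groups: the benzene ring, which holds the trifluoroacetyl group at its opposite position, and the azide chain, attached through N4. Follow that chain and you pass from N4 to N8 to N3. N8 has a formal positive charge, and N3, at the open tip, has a formal negative charge.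

Now the right side. The product has a five-membered ring of four nitrogens and one carbon, with the methyl group and the benzene ring as its two substituents. N6 and N3 are the two atoms that close it, so the tip of the azide chain ends up bonded to the nitrogen that bears the methyl group.

You will want a measure for the other bonds of the ring as well, and here by bond order is meant the Wiberg bond order in the IAO basis, by charge the IAO charge. By that measure C7-N4 goes up in order, while N6-C7 and N8-N3 go down.

So what is open? How high is the top of this path, and where on it does the transition state lie? And how does the path run? The path runs in one stage.

The energies come next, and energies are given in electronic energy at B3LYP-D3(BJ)/def2-SVP in the gas phase, unless something else is named, and a barrier is counted from the minimum at the reactant end of the path. Keep your eye on N6 and N3. In the calculation, at 1% of the stretch of the path in which the bonds change the electronic energy at B3LYP-D3(BJ)/def2-SVP in the gas phase is 10.1 kcal/mol above the minimum at the reactant end of the path, with N6-N3 at 2.52 Å (bond order 0.12).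

How high is the top? The climb comes out as a barrier of 13.2 kcal/mol in electronic energy above the minimum at the reactant end of the path at B3LYP-D3(BJ)/def2-SVP in the gas phase. Right beside it stands a barrier of 14.0 kcal/mol in electronic energy above the minimum at the reactant end of the path at ωB97M-V/def2-TZVP//B3LYP-D3(BJ)/def2-SVP in the gas phase.

Where does the transition state lie? The transition state lies at 32% of the stretch of the path in which the bonds change, and judged by how far the bond changes have come, the transition state is early.

And the new bond N6-N3, where does it reach the middle of its change? N6-N3 is half changed at 59% of the stretch of the path in which the bonds change.

Now turn to N6-N3 again. Next, at 98% of the stretch of the path in which the bonds change the electronic energy at B3LYP-D3(BJ)/def2-SVP in the gas phase is 12.4 kcal/mol below the minimum at the reactant end of the path, with N6-N3 at 1.43 Å (bond order 1.14). The point at 98% of that stretch is not the path's end: its energy stands 5.4 kcal/mol above the minimum at the product end of the path. For the step as drawn, the calculation gives a reaction energy of -17.8 kcal/mol in electronic energy between the minima at the two ends of the path at B3LYP-D3(BJ)/def2-SVP in the gas phase.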